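`CCC(=O)c1cccc[c:9]1[O:4]/[C:8](C)=[N:1]/C>>CCC(=O)c1cccc[c:9]1[N:1](C)[C:8](C)=[O:4]`

`C/[N:1]=[C:8](\C)[O:4][c:9]1ccccc1C(F)(F)F>>C[N:1]([C:8](C)=[O:4])[c:9]1ccccc1C(F)(F)F`

The two reactions drawn here belong to one class: read from left to right, each is a Chapman rearrangement.

What stays the same in the propanoyl member and the trifluoromethyl member is the reacting unit. A benzene ring carries the oxygen O4 on its carbon C9, and O4 is joined to the carbon C8. C8 bears a methyl group and is doubly bonded to the nitrogen N1, which bears a methyl group of its own. Each starting molecule is an aryl imidate, with the ring attached through oxygen. In both members, C9-N1 forms and C9-O4 breaks, so that the ring passes from oxygen to nitrogen. In the same step, O4-C8 rises to a double bond and C8-N1 drops to a single bond.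

The one group that differs stands on the ring carbon next to C9. The propanoyl member has a propanoyl group there, attached through its carbonyl carbon. The trifluoromethyl member has a trifluoromethyl group there, attached through the carbon that holds its three fluorines. The ring carbon bearing either group is itself drawn with the same bonds on both sides of the arrow, and so is the group. Each product is a tertiary amide: N1 carries the aryl ring, its methyl group and C8, and C8 carries O4 and a methyl group.

Which barrier is the lower is said only for gaps over 1.0 kcal/mol; for either member a barrier is the height above the reactant at its lowest located minimum; no structure is optimised anew in the solvent model: the geometries are the gas-phase ones; the kind of energy and the level stay the same throughout: electronic energy, at B3LYP-D3(BJ)/def2-SVP.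

In the gas phase, the propanoyl member has a barrier of 33.7 kcal/mol and the trifluoromethyl member one of 36.7 kcal/mol, a gap of 3.0 kcal/mol with the propanoyl member as the lower.

The propanoyl member comes to a barrier of 33.2 kcal/mol in a conductor-like polarizable continuum model of acetonitrile, the trifluoromethyl member to one of 34.7 kcal/mol: the propanoyl member has the lower barrier, by 1.5 kcal/mol.

Between the gas phase and the conductor-like model of acetonitrile the two barriers move by -0.5 kcal/mol (the propanoyl member) and -2.0 kcal/mol (the trifluoromethyl member); the gap, the trifluoromethyl member's barrier less the propanoyl member's, goes from +3.0 kcal/mol to +1.5 kcal/mol: a move of 1.5 kcal/mol.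

Over 178 counted pairs, made of 132 reactions of this class, the same change of medium moves a barrier by 2.1 kcal/mol in the median and a pair's gap by 0.7 kcal/mol, sizes without sign; eight of ten gaps move by 1.6 kcal/mol or less; where the gap is called in the gas phase, in 99 pairs, the order holds in the conductor-like model of acetonitrile in 77, turns in none and is too close to call in 22; this pair is one of those counted.

For a further pair of this class, what the gap is in the gas phase serves as the estimate in the conductor-like model of acetonitrile, and eight of ten stay within 1.6 kcal/mol of that; a single barrier is another matter: its median move, 2.1 kcal/mol, is at least twice the gap's, 0.7 kcal/mol; the 1.6 kcal/mol comes from the spread of the gaps' moves and says nothing of the error of the continuum model.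

For this pair the gap's move is 1.5 kcal/mol: within the 1.6 kcal/mol that covers eight cases of ten; the pair's order holds: the propanoyl member has the lower barrier in the gas phase and in the conductor-like model of acetonitrile.

How often such an estimate holds was counted on some computed cases of the class; for further cases it may hold less often.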